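Student: I have a sultine that comes apart into a diene and sulfur dioxide; what can I read off the drawing, and what figures go with its two sides?

Tutor: Start with the drawing itself: `N#Cc1ccc([C@@H:6]2[CH:8]=[CH:4][CH2:3][O:5][S@:1]2=O)cc1>>N#Cc1ccc(/[CH:6]=[CH:8]\[CH:4]=[CH2:3])cc1.O=[S:1]=[O:5]`. As drawn, from left to right, this step is a retro-hetero-Diels-Alder loss of sulfur dioxide from a sultine to a diene.

Look at the groups on the reacting atoms. C6 carries a para-cyanophenyl ring and is bonded to S1, and S1 bears an exocyclic oxygen beside the ring oxygen O5. C3, bonded to O5, is a methylene group. Between C6 and C3 lie C8 and C4, the two alkene carbons of the ring.

The left side is one molecule, a six-membered ring that runs S1, C6, C8, C4, C3, O5, with C6 and S1 drawn as stereocentres. The right side is two molecules. One is the open-chain diene, with the aryl ring on C6 and a terminal methylene at C3. The other is sulfur dioxide, which holds S1, O5 and the exocyclic oxygen. Both stereocentres are gone on the product side, and the double bond at C6 is drawn cis.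

Two bonds break: C6-S1 and C3-O5. No pair of atoms that stood unbonded in the ring becomes bonded. The new double bonds lie along the old ring: C6-C8 rises to a double bond, and C4-C3 rises to a double bond. C8-C4 drops to a single bond. O5-S1 rises to a double bond in sulfur dioxide.

Geometries, harmonic frequencies and energies are all computed at B3LYP-D3(BJ)/def2-SVP in the gas phase; throughout this class one molecule becomes two; the two reaction energies told here are taken between the separate, relaxed molecules of the two sides, as the product side's energy less the reactant side's; 298.15 K, every species an ideal gas at 1 atm. This step has an electronic reaction energy of 13.8 kcal/mol; in free energy it stands at -2.2 kcal/mol: a correction of -16.0 kcal/mol. By itself the entropy term is -13.8 kcal/mol: each of the two products has translation and rotation of its own, where the one reactant had a single share; the remaining -2.2 kcal/mol of the correction comes from zero-point energy and thermal enthalpy. Taking every class together, over 8,144 computed steps in which one molecule becomes two, none larger than 24 non-hydrogen atoms, the middle one of the corrections is -15.1 kcal/mol; four in five stay between -17.1 kcal/mol and -13.3 kcal/mol; for a step whose class is not counted, that gives: electronic reaction energy less 15.1 kcal/mol, margin 2.0 kcal/mol. That margin comes from the steps counted, most of which lose a small molecule, and does not hold for every class: many steps that split a molecule take off about 18 kcal/mol. In this class by itself 326 steps are counted: a median correction of -16.3 kcal/mol, with four in five from -17.0 kcal/mol to -15.7 kcal/mol; this step's own correction lies inside that range. On a further step of the class the estimate of the reaction energy in free energy is its electronic reaction energy less 16.3 kcal/mol, give or take 0.7 kcal/mol (how far that range reaches from its median); a margin here is on the correction alone, not on the reaction energy's own accuracy. Here the rule by the count of molecules yields -1.3 kcal/mol and the calculation -2.2 kcal/mol: a gap of 0.9 kcal/mol, inside that rule's margin of 2.0 kcal/mol. Worked with the class's median, 13.8 kcal/mol less 16.3 kcal/mol comes to -2.5 kcal/mol, 0.3 kcal/mol from the computed -2.2 kcal/mol, inside the class's margin of 0.7 kcal/mol; on this step the class's rule is the closer of the two. The def2-SVP basis is too small for the bonds of oxidised sulfur. For steps of this kind the more reliable ωB97M-V/def2-TZVP puts the electronic reaction energy about 6 kcal/mol lower than B3LYP-D3(BJ)/def2-SVP does, which would make it about +8 kcal/mol for this step.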